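Begin with what the drawing gives you: `N#Cc1ccc([C:6]#[C:3][CH2:1][O:8][S:4]c2ccccc2)cc1`. What sits on the reacting atoms? C6 carries the 4-cyanophenyl ring and is joined by the triple bond to C3. C3 is joined to the methylene carbon C1, C1 to O8 and O8 to S4, and S4 carries a plain phenyl ring. Now take the whole step as drawn: `N#Cc1ccc([C:6]#[C:3][CH2:1][O:8][S:4]c2ccccc2)cc1>>N#Cc1ccc([C:6](=[C:3]=[CH2:1])[S@:4](c2ccccc2)=[O:8])cc1`. C6-S4 forms and C1-O8 breaks. C3-C1 rises to a double bond and O8-S4 gains double-bond character, while C6-C3 goes from a triple to a double bond. The reacting atoms form a ring of five atoms at the transition state.

Here is the second member, the pentafluorophenyl one: `Fc1c(F)c(F)c([C:6]#[C:3][CH2:1][O:8][S:4]c2ccccc2)c(F)c1F`. One thing differs, the group on C6, and C6 is an atom that takes on a new bond.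

What would you say from the structures alone? The forecaster reasoned that C6 would take on partial negative charge under attack by sulfur. It argued that an electron-poor aryl group on C6 should lower the barrier by stabilizing that charge. It thought the cyano group would act from the para position and would need the ring coplanar with the forming allene. The ortho fluorines would sit closest to C6, and their pull should reach it whatever the orientation of the ring. The forecaster expected the pentafluorophenyl member to have the lower barrier, and it guessed a size for the gap between the two members.

What follows is electronic energy at ωB97M-V/def2-TZVP on geometries from B3LYP-D3(BJ)/def2-SVP in the gas phase, with each barrier counted from the minimum at the reactant end of the path, wherever nothing else is named. The blind forecast that the pentafluorophenyl member would have the lower barrier does not hold: the barrier in electronic energy above the minimum at the reactant end of the path at ωB97M-V/def2-TZVP//B3LYP-D3(BJ)/def2-SVP in the gas phase for the 4-cyanophenyl member, 25.0 kcal/mol, is lower than that for the pentafluorophenyl member, 26.2 kcal/mol. Now the size of the gap. The blind forecast of 1.5 kcal/mol for the gap by which the pentafluorophenyl member would lie below the other, both barriers taken in electronic energy above the minimum at the reactant end of the path at ωB97M-V/def2-TZVP//B3LYP-D3(BJ)/def2-SVP in the gas phase, came out 2.7 kcal/mol too large. From one member to the other, the barrier in electronic energy above the minimum at the reactant end of the path at ωB97M-V/def2-TZVP//B3LYP-D3(BJ)/def2-SVP in the gas phase of the 4-cyanophenyl member lies 1.2 kcal/mol below that of the pentafluorophenyl member.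

Now go to the two transition states. The changed group stands on C6. The next bond to ask about is C6-S4, the new bond. The bond orders are of Wiberg's kind, in the IAO basis, at B3LYP-D3(BJ)/def2-SVP. How far has it come? The share of its change in bond order that C6-S4 has made at the transition state of the pentafluorophenyl member, 42%, and that at the transition state of the 4-cyanophenyl member, 38%, are about the same. The distances are a C6-S4 distance of 2.45 Å at the transition state of the 4-cyanophenyl member and a C6-S4 distance of 2.42 Å at the transition state of the pentafluorophenyl member.

What about the breaking bond, C1-O8? The share of its change in bond order that C1-O8 has made at the transition state of the 4-cyanophenyl member, 68%, is larger than that at the transition state of the pentafluorophenyl member, 61%. In the optimised structures, C1-O8 at the transition state of the 4-cyanophenyl member, 2.16 Å, is longer than that bond at the transition state of the pentafluorophenyl member, 2.03 Å. Now compare the two bonds within one member. At the transition state of the 4-cyanophenyl member, C6-S4 is less advanced than C1-O8.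

Where on the path do the two saddle points stand? The transition state is central in both members. And where does the step end? The reaction energy in electronic energy between the minima at the two ends of the path at ωB97M-V/def2-TZVP//B3LYP-D3(BJ)/def2-SVP in the gas phase for the pentafluorophenyl member, 2.4 kcal/mol, and that for the 4-cyanophenyl member, 1.8 kcal/mol, are about the same.

One more pair of barriers is worth your eye. For comparison, the calculation has a barrier of 22.5 kcal/mol in electronic energy above the minimum at the reactant end of the path at B3LYP-D3(BJ)/def2-SVP in the gas phase for the 4-cyanophenyl member. Beside it stands a barrier of 24.3 kcal/mol in electronic energy above the minimum at the reactant end of the path at B3LYP-D3(BJ)/def2-SVP in the gas phase for the pentafluorophenyl member.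

Does the C1-O8 distance at the transition state go along with the barrier in this pair? In this pair the lower barrier in electronic energy above the minimum at the reactant end of the path at ωB97M-V/def2-TZVP//B3LYP-D3(BJ)/def2-SVP in the gas phase goes with the longer C1-O8 distance at the transition state. By experiment this kind of rearrangement runs downhill, even where a calculation makes it uphill: in solution, propargylic sulfenates as a rule turn wholly into the allenyl sulfoxides.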